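Two bonds have to break in `CO[C:6]1=[C:7](Cl)[CH2:1][S:3](=O)(=O)[CH2:5]1>>CO[C:6]([C:7](Cl)=[CH2:1])=[CH2:5].O=[S:3]=O`, C1-S3 and C5-S3, and three bonds between carbons have to change their order: C1-C7 and C6-C5 each rise to a double bond, and C7-C6 drops to a single bond. The step drawn here, read from left to right, is a cheletropic loss of sulfur dioxide from a 3-sulfolene to a diene.

The reactant is a five-membered ring of four carbons and one sulfur; read around the ring, the atoms run S3, C1, C7, C6, C5 and back to S3. S3 is a sulfone sulfur: it bears two oxygens, each doubly bonded, and its two remaining bonds go to the ring methylene carbons C1 and C5. The one carbon-carbon double bond of the ring joins C6 and C7, and neither of these atoms bears hydrogen. C6 carries a methoxy group through its oxygen, and C7 carries a chlorine atom. Each of C1 and C5 carries two hydrogens. The two bonds to sulfur are therefore different as drawn: C1-S3 belongs to the methylene carbon attached to the chlorine-bearing C7, and C5-S3 to the methylene carbon attached to the methoxy-bearing C6. The methoxy group, the chlorine atom, the hydrogens and the two sulfur-oxygen double bonds stand on both sides of the arrow with their bonds unchanged. New in the products are an open chain of four carbons, C1, C7, C6, C5, with a methylene end in a double bond at each terminus, and a free molecule of sulfur dioxide in which S3 bears its two oxygens alone.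

B3LYP-D3(BJ)/def2-SVP for energies, geometries and harmonic frequencies alike, an ideal gas at 298.15 K and 1 atm; in this class one molecule passes through the saddle point, and barriers count from the reactant at its lowest located minimum. The Gibbs free energy of activation is the electronic barrier plus the changes in zero-point energy and thermal enthalpy, plus the entropy term, which is minus the temperature times the change in entropy. The barrier goes from 19.2 kcal/mol in electronic energy to 16.8 kcal/mol in free energy: by -2.4 kcal/mol. By itself the entropy term is -0.6 kcal/mol: on one molecule's way to the saddle point, translation and nearly all rotation stay as they were. Four in five of 488 counted reactions of the class show a correction from -3.3 kcal/mol to -1.8 kcal/mol, median -2.6 kcal/mol; here it lies inside that range. What to try on a further reaction of the class: take off 2.6 kcal/mol, allow a margin of 0.8 kcal/mol; at least four cases in five stayed inside that. Here: 16.6 kcal/mol with the median correction, 16.8 kcal/mol by the calculation: 0.2 kcal/mol apart, inside the margin.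

How often such an estimate holds was counted on some computed cases of the class; for further cases it may hold less often.

On the same geometries the more reliable ωB97M-V/def2-TZVP gives this step an electronic barrier of 32.1 kcal/mol.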